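The bonds that have to be made and broken are read off this reaction: `C[n:4]1[n:8][n:3][c:1](-c2ccccc2-c2ccccc2)[n:5]1>>C[N-:4][N+:5]#[C:1]c1ccccc1-c1ccccc1.[N:8]#[N:3]`. As drawn, from left to right, this step is a loss of dinitrogen from a 2-substituted tetrazole to a nitrile imine. Two bonds break, C1-N3 and N4-N8, and both belong to the ring of the reactant. Every bond of the products joins atoms that are already neighbours in the reactant, and the drawing has no bond that forms between atoms previously apart. The reactant is a five-membered ring of four nitrogen atoms and one carbon atom, drawn without formal charges. Within this ring, N4 is bonded to N5 and N8, N8 to N3, N3 to C1, and C1 to N5. N4 carries a methyl group. C1 carries a phenyl ring, and that phenyl ring bears a second phenyl ring on the carbon next to its point of attachment. N3, N5 and N8 are ring atoms with no substituent. The product side holds two molecules. One is an open chain in which N5 stands between N4 and C1. Its bonded partners at N4 are the methyl carbon and N5, and those at C1 are N5 and the phenyl ring. In this chain, C1-N5 is drawn as a triple bond, N4 bears a formal negative charge, and N5 bears a formal positive charge, which leaves the molecule neutral overall. The other molecule is dinitrogen, made up of N8 and N3 alone, with N8-N3 drawn as a triple bond. All energies are electronic energies in the gas phase; each reaction energy is taken between the separate, relaxed molecules of the two sides; the geometries come from B3LYP-D3(BJ)/def2-SVP and stay the same at both levels. For this step the calculation gives a reaction energy of 21.0 kcal/mol at B3LYP/def2-SVP and of 23.1 kcal/mol at B3LYP-D3(BJ)/def2-SVP, a shift of +2.1 kcal/mol. Over 274 counted steps of this class, shifts run from +2.9 kcal/mol to +4.3 kcal/mol in eight cases of ten, with a median of +3.6 kcal/mol; among those counted, this step lies under that span. With a further step of this class in hand, the reaction energy at B3LYP-D3(BJ)/def2-SVP is estimated as the one at B3LYP/def2-SVP plus 3.6 kcal/mol, give or take 0.7 kcal/mol, that span's farthest reach from its median; that margin is on the change of level alone. This step by the rule: 21.0 kcal/mol plus 3.6 kcal/mol comes to 24.6 kcal/mol; the calculation at B3LYP-D3(BJ)/def2-SVP has 23.1 kcal/mol, 1.5 kcal/mol away, outside the margin.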